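Which bonds have to be made and which broken, atom label by atom label, in `O=[N+]([O-])c1cccc([C:6]([CH:8]=[C:1]=[O:7])=[O:5])c1.[CH2:9]=[O:3]>>O=[N+]([O-])c1cccc([C:6]2=[CH:8][C:1](=[O:7])[O:3][CH2:9][O:5]2)c1`?

As drawn, from left to right, this step is a [4+2] cycloaddition of an alpha-oxoketene with a carbonyl compound to a 1,3-dioxin-4-one.

Two bonds are new on the product side: O5-C9 and C1-O3. No pair of atoms comes apart entirely; three double bonds each give up one bond instead. O5-C6 drops to a single bond, C8-C1 drops to a single bond, and C9-O3 drops to a single bond, while C6-C8 rises to a double bond.

What are the two molecules on the left? `[O:7]=[C:1]=[CH:8][C:6](=[O:5])c1cccc([N+](=O)[O-])c1` holds a ketone carbonyl, C6 with O5, and a ketene unit, C8 with C1 and O7, and the single bond C6-C8 links the two. `[CH2:9]=[O:3]` is formaldehyde, with C9 as its carbon and O3 as its oxygen.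

What sits at the reacting atoms? C6 carries a benzene ring, and that ring has a nitro group in the meta position relative to C6. C8 carries one hydrogen, and C9 carries two.

What stands on the right? One molecule, `[O:7]=[C:1]1[CH:8]=[C:6](c2cccc([N+](=O)[O-])c2)[O:5][CH2:9][O:3]1`, whose ring has six atoms: C6, C8, C1, O3, C9 and O5. C1, with O7 and O3, is now the carbonyl carbon of a cyclic ester. C9, between O3 and O5, is now an acetal carbon. O5 on C6 makes an enol ether.

The class is one in which two molecules become one; each reaction energy is the difference between the separate, relaxed molecules of the two sides: what the product side has, less what the reactant side has; geometries, harmonic frequencies and energies are all computed at B3LYP-D3(BJ)/def2-SVP in the gas phase; 298.15 K, every species an ideal gas at 1 atm. This step's reaction energy: -35.8 kcal/mol in electronic energy, -16.7 kcal/mol in free energy; the correction is +19.1 kcal/mol. +14.5 kcal/mol is the entropy term by itself: two freely moving molecules have become one, which trades translation and rotation for vibration; the remaining +4.6 kcal/mol of the correction comes from zero-point energy and thermal enthalpy. Over 22,021 computed steps of every class in which two molecules become one (up to 28 non-hydrogen atoms), +18.1 kcal/mol is the median correction, and from +16.1 kcal/mol to +19.7 kcal/mol lie four in five; for a similar step of a class not counted here: add 18.1 kcal/mol to its electronic reaction energy; margin 2.0 kcal/mol. That margin comes from the classes counted, most of them cycloadditions, and does not hold for every class: many steps that join two molecules add only about 15 kcal/mol. Counting this class alone, 473 steps give a median correction of +19.7 kcal/mol, four in five between +18.8 kcal/mol and +20.5 kcal/mol; this step's own correction lies inside that range. The finer rule puts the reaction energy in free energy of a further step of the class at its electronic reaction energy plus 19.7 kcal/mol, margin 0.9 kcal/mol, that range's farthest reach from its median; the two margins come from how far the corrections scatter; the error of the level itself is in neither. Here the rule by the count of molecules yields -17.7 kcal/mol and the calculation -16.7 kcal/mol: a gap of 1.0 kcal/mol, inside that rule's margin of 2.0 kcal/mol. With the class known, -35.8 kcal/mol plus 19.7 kcal/mol comes to -16.1 kcal/mol, which leaves 0.6 kcal/mol to the computed -16.7 kcal/mol, inside the class's margin of 0.9 kcal/mol; on this step the class's rule is the closer of the two.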